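The reaction as drawn is `c1cc(ccc1C(c1c2c([c:8]([O-:5])c(c1)Br)oc(CC)c2)=O)OC.C=C[CH2:4][Br:3]>>c1c(ccc(C(=O)c2cc([c:8](c3c2cc(CC)o3)[O:5][CH2:4]C=C)Br)c1)OC.[Br-:3]`. Read the structures before asking anything of the calculation. In the substrate the formal negative charge sits on O5, and O5 is bonded to the ring carbon C8. One neighbour of C8 carries a bromine atom; the other is a ring-fusion carbon bonded to the oxygen of the furan ring. The ketone group with its methoxyphenyl ring stands on the same six-membered ring as C8, and the ethyl group stands on the furan ring. In the allyl bromide, C4 is a methylene carbon with Br3 on one side and the vinyl group on the other. One bond has to form, O5-C4, and one has to break, C4-Br3. The bromine on the ring appears on both sides of the drawing. The step is a displacement of halide from an alkyl halide by an aryloxide.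

The drawing leaves three things open: how long the two reacting bonds are at the transition state, how much bonding each has there, and how high the barrier stands. The two sides of the reaction supply the yardsticks: C4-Br3 at 1.98 Å at the path's start and O5-C4 at 1.45 Å in the path's last minimum. How long are these bonds at the transition state? The computed structure has lengths of 2.01 Å for O5-C4 and 2.53 Å for C4-Br3 at the saddle.

Lengths alone leave open how much bonding is present. For that, note that Wiberg bond orders and charges were computed with GFN2-xTB. What do the two reacting bonds show? The transition state has a bond order of 0.32 for O5-C4 in the transition state and a bond order of 0.44 for C4-Br3. C8-O5 is drawn single on both sides, and O5 carries the formal charge in the substrate alone. What is the computed value for that bond? It is a bond order of 1.38 for C8-O5. Which partner supplies electrons to the new bond? In the calculation, the substrate has given up charge at the transition state, and the allyl bromide has taken up charge at the transition state.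

One question remains: how high does this saddle point stand? For the energies, the measure is gas-phase free energy (298 K, 1 atm, low modes treated after Grimme), from the complex of the two partners, save where noted. The neural network potential OrbMol v2 provided both energies and geometries. The calculation assigns this step a 17.9 kcal/mol barrier. The path was traced from one starting conformer. The potential aims to copy ωB97M-V in def2-TZVPD.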